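Look at the reactant with me before anything is counted: `[H]/N=[CH:1]/[C:6](=O)[CH:4]=[CH2:8]`. What sits on the reacting atoms? C6 is a carbonyl carbon, and it carries two carbon groups. One is C1, the carbon of an imine whose nitrogen bears a hydrogen. The other is a vinyl group, C4 doubly bonded to the terminal methylene carbon C8. Four carbons, then, C1, C6, C4 and C8, do all the work in what comes next.

Which bonds does each channel change? Channel 2 is written `[H]/N=[CH:1]/[C:6](=O)[CH:4]=[CH2:8]>>[H]/N=[CH:1]/[CH2:8][CH:4]=[C:6]=O`. Here C6-C1 breaks and C1-C8 forms, C4-C8 drops to a single bond and C6-C4 rises to a double bond. The product `[H]/N=[CH:1]/[CH2:8][CH:4]=[C:6]=O` has the imine carbon on the former methylene end and a ketene unit at C6. Channel 1 is written `[H]/N=[CH:1]/[C:6](=O)[CH:4]=[CH2:8]>>[H]/N=[CH:1]/[CH:4]1[C:6](=O)[CH2:8]1`. Again C6-C1 breaks, but now C1-C4 forms and C6-C8 closes, while C4-C8 drops to a single bond. Its product `[H]/N=[CH:1]/[CH:4]1[CH2:8][C:6]1=O` is a three-membered ring with the carbonyl group in it and the imine group on C4. In each channel the reacting atoms form a ring of four atoms at the transition state.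

What would you say from the drawings alone? A forecaster who saw no numbers reasoned that both channels share the loss of the bond to the imine carbon, so that the difference should lie in where that carbon lands. For channel 1 it reasoned that the migration would be coupled to the closing of a small carbonyl ring, and that the transition state should feel much of what that ring demands. For channel 2 the forecaster pictured the imine carbon bridging the two ends of the three-carbon unit, and it thought that the emerging ketene would be a comfortable product. The forecaster expected that this product would lie well below the small ring, and that the transition states should reflect the same ordering. The forecaster judged that channel 2 would have the lower barrier, with a clear gap.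

Now you need energies, and a convention for them: barriers are counted from the reactant as the data set optimised it on its own; unless something else is named they are given in electronic energy, in the gas phase, at B3LYP-D3/TZVP. The energies are the RGD1 data set's own, at B3LYP-D3/TZVP; the set assigned each saddle point to its reaction with a trained classifier and reports no path followed from any of them at a DFT level; bond orders and charges are ours, at B3LYP-D3(BJ)/def2-SVP on the data set's geometries. On the ranking of the two barriers, the blind forecast that channel 2 would have the lower barrier holds: the barrier in electronic energy at B3LYP-D3/TZVP in the gas phase (above the reactant as the data set optimised it on its own) on channel 2, 79.6 kcal/mol, is lower than that on channel 1, 82.9 kcal/mol. As for the size of the difference, the blind forecast of 10.0 kcal/mol for the gap by which channel 2 would lie below the other, both barriers taken in electronic energy at B3LYP-D3/TZVP in the gas phase (above the reactant as the data set optimised it on its own), came out 6.7 kcal/mol too large. The calculation's verdict is plain: channel 2 has the lower barrier of the two channels told here, and the barrier in electronic energy at B3LYP-D3/TZVP in the gas phase (above the reactant as the data set optimised it on its own) of channel 2 lies 3.3 kcal/mol below that of channel 1.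

And the two product sides? In the calculation the reaction energy in electronic energy at B3LYP-D3/TZVP in the gas phase (between the molecules of the two sides, each as the data set optimised it on its own) on channel 2, 1.6 kcal/mol, is lower than that on channel 1, 21.8 kcal/mol.

What sets the two saddle points apart? You need to know what the next quantities mean: the charges are IAO charges and the bond orders are of Wiberg's kind, in the IAO basis, at B3LYP-D3(BJ)/def2-SVP on the data set's geometries. How far have the bonds come? For both channels alike, the transition state is central in both channels. In numbers, the two forming and breaking bonds have made 49% of their change in bond order on average at the transition state of channel 2, and the three forming and breaking bonds have made 49% of their change in bond order on average at the transition state of channel 1. Do the bonds of each channel share that change evenly? The computed measure for this says that the synchronicity at the transition state of channel 1, 0.66, is smaller than that at the transition state of channel 2, 0.87. Inside channel 1 you can name the bond in question: at the transition state of channel 1, C6-C8 is less advanced than C1-C4, and at the transition state of channel 1, C6-C8 is less advanced than C6-C1.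

That bond ends on the methylene carbon, which is also the atom that receives the imine carbon in channel 2. How is the charge spread over the four carbons? Channel 1 shows 0.46 e on C6 at the transition state of channel 1, 0.02 e on C1 and -0.14 e on C4. Channel 2 shows 0.37 e on C6 at the transition state of channel 2 and -0.06 e on C1. On the methylene carbon itself, the charge on C8 at the transition state of channel 2, -0.16 e, is more positive than that at the transition state of channel 1, -0.54 e. Does the charge on C8 go along with the barrier in this pair? In this pair the lower barrier in electronic energy at B3LYP-D3/TZVP in the gas phase goes with the less negative charge on C8 at the transition state.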